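How high is the barrier when this ruthenium carbene closes onto its own bound alkene? An exam answer starts from the drawing: `[Ru:6]<-1([Cl:4])(<-[CH2:2]=[CH:5]1c1cc(-c2nn(cc2)CC=C)c(O)cc1)([Cl:3])(=[CH:1]c1ccc(cc1)F)<-[P](C1CCCCC1)(C1CCCCC1)C1CCCCC1>>[Ru:6]1([C@H:1](c2ccc(cc2)F)[CH2:2][C@H:5]1c1cc(c(O)cc1)-c1nn(CC=C)cc1)([Cl:4])(<-[P](C1CCCCC1)(C1CCCCC1)C1CCCCC1)[Cl:3]`

The step is the closure of a four-membered ring from a ruthenium carbene and a bound alkene. In the starting complex Ru6 carries tricyclohexylphosphine and two chloride ligands. C1 carries a fluorophenyl ring, and C5 carries a phenol ring with a pyrazole on it, whose nitrogen bears an allyl group. At the finish the ring holds Ru6, C1, C2 and C5, and the phosphine and both chlorides remain on the metal. OrbMol v2 (a neural network potential) provided the energies and geometries; OrbMol v2 approximates ωB97M-V/def2-TZVPD, and a small network taught at this level on similar steps corrected both geometries and energies. As drawn, C1-C2 forms; the side-on hold of the alkene gives way to a bond from C5 to Ru6.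

The forecaster had the drawing, the kind of step, the method and a note on the starting form, but no number. The forecaster reasoned that the alkene already sat on a neutral, electron-poor ruthenium, so the step needed no ligand loss, only rotation and tightening. It took the carbene carbon C1 to close onto the unhindered terminal methylene C2, leaving C5 and its aryl group on the metal, a favourable regiochemistry that nonetheless put aryl groups on both carbons attached to ruthenium. The phosphine, it judged, was a good donor that helped the metal push electrons into the alkene, though less effectively than a strong carbene-type donor, and the closure therefore looked moderately easy rather than barrierless. Penalties weighed against this: the benzylidene and the styrene-like alkene lost conjugation with their aryl rings, and both aryl groups were forced toward the cyclohexyl shell and the chlorides. The para fluorine was given only a small effect, and the distant pyrazole and phenol were treated as near spectators, with no chelation drawn. The new carbon-carbon sigma bond was taken roughly to offset the lost pi bonding, conjugation and steric ease, leaving the ring slightly above the bound alkene complex. The saddle point was pictured as fairly central but somewhat product-like, given the mild uphill energy.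

The calculation now answers the opening question. Gas-phase electronic energy is meant, counted from the first minimum. The answer is a barrier of 7.0 kcal/mol. A single initial conformer stands behind the barrier. The step ends 1.6 kcal/mol above its start, which leaves 5.4 kcal/mol for the reverse step. The electronic energies hold no zero-point energy. All three points were computed with paired spins, as a singlet. For the barrier the guess stood at 10.5 kcal/mol, 3.5 kcal/mol too high, and the forecast of 3.0 kcal/mol for end minus start was 1.4 kcal/mol too high.

Turn next to the geometry. At the top C1-C2 is 1.88 Å, at the finish 1.54 Å. On C1-C2 at the saddle point the forecaster said 2.12 Å, which is 0.24 Å too long. C5-C2 reads 1.46 Å at the top, against 1.37 Å at the outset and 1.63 Å at the finish. Ru6-C1 moves from 1.84 Å through 1.89 Å at the top to 2.02 Å. Ru6-C5 is 2.06 Å at the top and 1.93 Å at the finish. It is not drawn, but at the end C2 is in contact with Ru6. Ru6-C2 is 2.24 Å at the top and 2.21 Å at the finish. The angle C1-Ru6-C5 reads 92° at the top, against 106° at the outset and 88° at the finish. At the outset the angle Cl4-Ru6-Cl3 is 174°, at the top 176°, at the finish 171°.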